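`C/[N:2]=[N+:9](\C)[N-:8]C(=O)C(F)(F)F.CO[C:7](C)=[CH2:5]>>CO[C@@:7]1(C)[N:2](C)[N:9](C)[N:8](C(=O)C(F)(F)F)[CH2:5]1`

`CC(=O)[N-:8]/[N+:9](C)=[N:2]/C.CO[C:7](C)=[CH2:5]>>CO[C@@:7]1(C)[N:2](C)[N:9](C)[N:8](C(C)=O)[CH2:5]1`

The two reactions shown share their class: either one, taken from left to right as drawn, is a 1,3-dipolar cycloaddition of an azimine to an alkene.

The trifluoroacetyl member and the acetyl member have the same alkene on the left-hand side: C7 bears a methoxy group and a methyl group, and C5 is a methylene carbon joined to C7 by a double bond. The other molecule on that side is, in each member, an open chain of three nitrogens, N2, N9 and N8. N2 bears a methyl group and is double-bonded to N9; N9 bears a methyl group and a formal positive charge; N8 bears a formal negative charge and an acyl group. The right-hand side of each reaction is one molecule with no formal charges, built on a saturated ring of five atoms: C7, N2, N9, N8 and C5. Two bonds form, N2-C7 and N8-C5. N2-N9 drops to a single bond, and C7-C5 drops to a single bond. No bond present on the left-hand side is gone on the right-hand side. The one group that is changed sits on N8: a trifluoroacetyl group in the trifluoroacetyl member, an acetyl group in the acetyl member. Its carbonyl carbon is bonded directly to N8 on both sides of each reaction: on the left-hand side at the charged end of the chain, on the right-hand side at the ring nitrogen bonded to C5. The three fluorines of the one group and the three hydrogens of the other stand three bonds from N8.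

A difference of 1.0 kcal/mol or less is too close to call; above that, the lower reaction energy is the more negative or less positive one; structures are not part of the comparison: reactants and products are the gas-phase ones in both media; only the medium changes; the reaction energies stay electronic and at B3LYP-D3(BJ)/def2-SVP; either member's reaction energy is a difference between the separate, relaxed molecules of the two sides: right-hand side less left-hand side.

The trifluoroacetyl member's reaction energy in the gas phase amounts to -43.3 kcal/mol, the acetyl member's to -42.2 kcal/mol; the trifluoroacetyl member's reaction energy is the lower of the two, by 1.1 kcal/mol.

In a conductor-like polarizable continuum model of acetonitrile the trifluoroacetyl member shows a reaction energy of -35.4 kcal/mol, the acetyl member one of -36.1 kcal/mol; the two differ by 0.7 kcal/mol: too close to call.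

The difference, the acetyl member's reaction energy less the trifluoroacetyl member's, is what a formal exchange would cost or give: the acetyl member's reaction forwards together with the trifluoroacetyl member's backwards.

The shifts from the gas phase to the conductor-like model of acetonitrile are +7.9 kcal/mol (the trifluoroacetyl member) and +6.1 kcal/mol (the acetyl member); that takes the difference from +1.1 kcal/mol to -0.7 kcal/mol: a change of 1.8 kcal/mol.

From 214 reactions of this class 289 pairs were formed and counted: signs aside, the median is 6.1 kcal/mol for a reaction energy's shift and 1.0 kcal/mol for a difference's change, and 1.7 kcal/mol bounds the change in eight pairs out of ten; a lower member can be named in the gas phase in 224 pairs: in the conductor-like model of acetonitrile the same member is lower in 193, the other in 1, and the call is too close in 30; that count includes this pair.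

On a further pair from this class, the difference in the conductor-like model of acetonitrile can be put equal to the one in the gas phase, a rule that is off by 1.7 kcal/mol or less eight times out of ten; in 193 of the 224 ranked pairs the lower member stays the same; single reaction energies are shifted at least twice as much, 6.1 kcal/mol against 1.0 kcal/mol in the median; whether the continuum model is right in itself, these counts do not say.

Carried over unchanged, this pair's difference would be off by 1.8 kcal/mol, outside the 1.7 kcal/mol allowed; the trifluoroacetyl member lies lower in the gas phase, while in the conductor-like model of acetonitrile no lower member can be named.

How often such an estimate holds was counted on some computed cases of the class; for further cases it may hold less often.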